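The bonds to be made in `O=[C:7]=[C:9](Cl)Cl.COC(=O)OC[C:8]#[CH:3]>>COC(=O)OC[C:8]1=[CH:3][C:9](Cl)(Cl)[C:7]1=O` are C9-C3 and C7-C8. As drawn, from left to right, this step is a [2+2] cycloaddition of a ketene with an alkyne to a cyclobutenone. The ketene is `O=[C:7]=[C:9](Cl)Cl`: C7 carries the oxygen as a carbonyl group and is double-bonded to C9, and C9 bears two chlorine atoms. The alkyne is `COC(=O)OC[C:8]#[CH:3]`, with a terminal triple bond between C8 and C3. C3 carries the terminal hydrogen, and C8 carries a methylene group whose oxygen links it to the methyl carbonate group. The new bonds join the two ends of the ketene's carbon-carbon double bond to the two ends of the triple bond: C9 is joined to the hydrogen-bearing C3, and C7 to C8, the carbon with the side chain. C9-C7 drops to a single bond. C8-C3 is a triple bond in the alkyne and a double bond in the product. That product, `COC(=O)OC[C:8]1=[CH:3][C:9](Cl)(Cl)[C:7]1=O`, has a new four-membered ring of C7, C8, C3 and C9, in which C9 is a saturated carbon bearing both chlorine atoms and C7 is a ring carbonyl carbon. The geometries come from B3LYP-D3(BJ)/def2-SVP; the barriers, electronic energies in the gas phase, count from the separated molecules. The barrier of this step: 19.6 kcal/mol at B3LYP/def2-SVP; 12.9 kcal/mol at B3LYP-D3(BJ)/def2-SVP; the move, -6.7 kcal/mol. In its class 102 steps are computed alike, median move -6.8 kcal/mol; eight of ten of those steps lie between -9.3 kcal/mol and -4.7 kcal/mol: this step lies inside that span. On a next step computed alike the B3LYP/def2-SVP barrier and the class's median together estimate the barrier that B3LYP-D3(BJ)/def2-SVP would give, allowance 2.5 kcal/mol: the sum lay that near in eight of ten or more of the steps counted. With nothing added this step's barrier at B3LYP/def2-SVP lies 6.7 kcal/mol from the one at B3LYP-D3(BJ)/def2-SVP; the class's median brings it to 12.8 kcal/mol, which is 0.1 kcal/mol off: within the allowance. This step does not belong to the 102 steps counted.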